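A: Start with the drawing: `C[SiH2:8][C:1](CC#N)=[O:4]>>C[SiH2:8][O:4][C:1]CC#N`. C1 is a carbonyl carbon. It carries O4, the silicon Si8 and a methylene group that leads on to the cyano group. Si8 bears a methyl group and two hydrogens.

B: And on the right-hand side?

A: Si8 is bonded to O4, and C1 has two neighbours left, O4 and the methylene group. Si8-O4 forms, Si8-C1 breaks and C1-O4 drops to a single bond.

A: As drawn, from left to right, this step is a 1,2-shift of silicon from carbon to oxygen in an acylsilane.

B: That leaves three questions. How high is the saddle point for this shift, how far does that number differ from level to level, and what reaction energy goes with it? Where do the structures come from?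

A: The saddle point and the minima on both sides were optimised at B3LYP-D3(BJ)/def2-SVP in the gas phase, and every other level is a single point on those geometries. For this text, energies are given in electronic energy at B3LYP-D3(BJ)/def2-SVP in the gas phase and a barrier is counted from the reactant at its lowest located minimum, unless something else is named.

B: So what does the geometry's own level say?

A: It places the saddle point at a 38.8 kcal/mol barrier at B3LYP-D3(BJ)/def2-SVP in the gas phase, in electronic energy, above the reactant at its lowest located minimum.

B: And the single points, one level after another?

A: The calculation arrives at a 35.9 kcal/mol barrier at B3LYP/6-31G(d)//B3LYP-D3(BJ)/def2-SVP in the gas phase, in electronic energy, above the reactant at its lowest located minimum. Next comes a 37.6 kcal/mol barrier at B3LYP-D3(BJ)/6-31G(d)//B3LYP-D3(BJ)/def2-SVP in the gas phase, in electronic energy, above the reactant at its lowest located minimum. The third single point yields a 36.9 kcal/mol barrier at M06-2X/6-311+G(d,p)//B3LYP-D3(BJ)/def2-SVP in the gas phase, in electronic energy, above the reactant at its lowest located minimum. The fourth brings a 38.3 kcal/mol barrier at PBE0-D3(BJ)/def2-SVP//B3LYP-D3(BJ)/def2-SVP in the gas phase, in electronic energy, above the reactant at its lowest located minimum. The fifth brings a 38.4 kcal/mol barrier at ωB97X-D/def2-SVP//B3LYP-D3(BJ)/def2-SVP in the gas phase, in electronic energy, above the reactant at its lowest located minimum.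

B: Now the reaction energies, from the reactant to the product.

A: The geometry's own level has a reaction energy of 32.8 kcal/mol at B3LYP-D3(BJ)/def2-SVP in the gas phase, in electronic energy, between the reactant and the product, each at its lowest located minimum. The single points, in the same sequence, open with a reaction energy of 30.8 kcal/mol at B3LYP/6-31G(d)//B3LYP-D3(BJ)/def2-SVP in the gas phase, in electronic energy, between the reactant and the product, each at its lowest located minimum. Next stands a reaction energy of 33.0 kcal/mol at B3LYP-D3(BJ)/6-31G(d)//B3LYP-D3(BJ)/def2-SVP in the gas phase, in electronic energy, between the reactant and the product, each at its lowest located minimum. Then comes a reaction energy of 28.9 kcal/mol at M06-2X/6-311+G(d,p)//B3LYP-D3(BJ)/def2-SVP in the gas phase, in electronic energy, between the reactant and the product, each at its lowest located minimum. The fourth entry is a reaction energy of 34.8 kcal/mol at PBE0-D3(BJ)/def2-SVP//B3LYP-D3(BJ)/def2-SVP in the gas phase, in electronic energy, between the reactant and the product, each at its lowest located minimum. The fifth is a reaction energy of 33.1 kcal/mol at ωB97X-D/def2-SVP//B3LYP-D3(BJ)/def2-SVP in the gas phase, in electronic energy, between the reactant and the product, each at its lowest located minimum.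

B: Back to the barrier. How far does each single point lie from the geometry's own level?

A: Take them in the same sequence. From B3LYP-D3(BJ)/def2-SVP to B3LYP/6-31G(d)//B3LYP-D3(BJ)/def2-SVP the barrier, counted from the reactant at its lowest located minimum, falls by 2.9 kcal/mol; both barriers are in electronic energy in the gas phase.

B: The second?

A: From B3LYP-D3(BJ)/def2-SVP to B3LYP-D3(BJ)/6-31G(d)//B3LYP-D3(BJ)/def2-SVP the barrier, counted from the reactant at its lowest located minimum, falls by 1.2 kcal/mol; both barriers are in electronic energy in the gas phase.

B: The third?

A: From B3LYP-D3(BJ)/def2-SVP to M06-2X/6-311+G(d,p)//B3LYP-D3(BJ)/def2-SVP the barrier, counted from the reactant at its lowest located minimum, falls by 1.9 kcal/mol; both barriers are in electronic energy in the gas phase.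

B: And the fourth?

A: From B3LYP-D3(BJ)/def2-SVP to PBE0-D3(BJ)/def2-SVP//B3LYP-D3(BJ)/def2-SVP the barrier, counted from the reactant at its lowest located minimum, moves by 0.5 kcal/mol: the two values count as about the same; both barriers are in electronic energy in the gas phase.

B: The fifth, to close?

A: From B3LYP-D3(BJ)/def2-SVP to ωB97X-D/def2-SVP//B3LYP-D3(BJ)/def2-SVP the barrier, counted from the reactant at its lowest located minimum, moves by 0.4 kcal/mol: the two values count as about the same; both barriers are in electronic energy in the gas phase.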